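Exam question: in the step `c1cc([C:5]([C:1]2=[C:6]([CH3:8])CCC2)=[O:4])co1>>c1cc(/[C:5](=[C:1]2\CCC[C:6]2=[CH2:8])[OH:4])co1`, which bonds change, where does the transition state lie, and how high is the barrier?

In the reactant, C5 carries the carbonyl oxygen O4 and a furan ring, and C5 is also joined to C1. C1 and C6 are the two alkene carbons of a five-membered carbocycle. C6 carries the methyl carbon C8, and C8 bears H8. As drawn, H8-C8 breaks and H8-O4 forms. C8-C6 rises to a double bond and C1-C5 rises to a double bond. C6-C1 drops to a single bond and C5-O4 drops to a single bond.

As drawn, from left to right, this step is a [1,5] sigmatropic shift of hydrogen from a methyl group, cis to the carbonyl group, to the oxygen of an enone or enal, giving a dienol.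

From the structures one would expect the step to be uphill, because an enol would stand in place of a ketone. That should put the transition state late, nearer the product than the reactant. The forecaster reasoned that the motion of the hydrogen and the shifting of the double bonds would be coupled. It expected H8-C8 to break and H8-O4 to form at once, on a path with one transition state and no intermediate. The forecaster argued that the barrier would stem from a hydrogen having to bridge two atoms far apart in the reactant.

Now the path itself, from the reactant end. For what follows, energies are given in electronic energy at B3LYP-D3(BJ)/def2-SVP in the gas phase and a barrier is counted from the minimum at the reactant end of the path, unless something else is named. Likewise, the charges are IAO charges and the bond orders are of Wiberg's kind, in the IAO basis.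

The bonds to watch on the climb are H8-C8 and H8-O4: once 24% of the stretch of the path in which the bonds change lies behind, the electronic energy at B3LYP-D3(BJ)/def2-SVP in the gas phase has come to 18.6 kcal/mol above the minimum at the reactant end of the path; H8-O4 measures 1.56 Å (bond order 0.14), H8-C8 measures 1.15 Å (0.76).

Where does the transition state lie? 43% of the stretch of the path in which the bonds change lies before the transition state. The blind forecast that the transition state would be late does not hold: early or late is judged here by the bond orders: on average the two forming and breaking bonds have come 53% of their way at the transition state (early under 40%, late over 60%), which makes it central; the place on the way, in per cent of the stretch, is a second measure.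

Do the two bonds change together or one after the other? At the transition state, H8-C8 and H8-O4 are about equally far along. H8-C8 is half changed at 41% of the stretch of the path in which the bonds change, and H8-O4 is half changed at 43% of that stretch. The blind forecast that the two bonds would change together along the path is left without a verdict here.

How high is the barrier? The calculation gives a barrier that comes to 31.4 kcal/mol above the minimum at the reactant end of the path, in electronic energy at ωB97M-V/def2-TZVP//B3LYP-D3(BJ)/def2-SVP in the gas phase. The path's own figure is a barrier that comes to 28.1 kcal/mol above the minimum at the reactant end of the path, in electronic energy at B3LYP-D3(BJ)/def2-SVP in the gas phase. The blind forecast of 38.0 kcal/mol for the barrier in electronic energy above the minimum at the reactant end of the path at B3LYP-D3(BJ)/def2-SVP in the gas phase proved 9.9 kcal/mol too high.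

Turning to the profile as a whole, the blind forecast that the path would run in one stage holds: the path runs in one stage.

For H8-C8 and H8-O4 on the other side of the transition state, once 96% of the stretch of the path in which the bonds change lies behind, the electronic energy at B3LYP-D3(BJ)/def2-SVP in the gas phase has come to 15.4 kcal/mol above the minimum at the reactant end of the path; H8-O4 measures 0.98 Å (bond order 0.77), H8-C8 measures 1.88 Å (0.07).

The path goes on beyond the point at 96% of that stretch: the energy there is still 3.6 kcal/mol above the minimum at the product end of the path. The step has a reaction energy of 11.8 kcal/mol between the minima at the two ends of the path, in electronic energy at B3LYP-D3(BJ)/def2-SVP in the gas phase.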